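The forecaster thought of silicon on seeing the two structures, and of how readily it would accept a fifth ligand. The step is drawn as `C[Si:4](C)(C)[N:5](c1ccc(C#N)cc1)[CH:6]=[O:8]>>C[Si:4](C)(C)[O:8]/[CH:6]=[N:5]/c1ccc(C#N)cc1`. As drawn, from left to right, this step is a 1,3-shift of a silyl group from nitrogen to oxygen.

In the reactant Si4 carries three methyl groups and is bonded to N5, which also holds a para-cyanophenyl ring and the formyl carbon C6, and C6 is double-bonded to O8. In the product Si4 stands on O8, C6 is joined to O8 by a single bond and to N5 by a double bond, and the ring with its cyano group remains on N5. Si4-O8 forms and Si4-N5 breaks; N5-C6 rises to a double bond, and C6-O8 drops to a single bond.

The forecaster pictured silicon as hypercoordinate at the top of the path, bridging N5 and O8. It reasoned that a shift of silicon between nitrogen and oxygen should be far easier than the matching shift of a proton. It argued that the size of the silicon atom would make the bridged arrangement easy to reach. It expected the para-cyanophenyl ring to draw electron density from N5 and so make nitrogen a better leaving group toward silicon. That same ring should reduce the donation of the nitrogen lone pair into the carbonyl group, which would leave O8 a less basic acceptor and partly offset the first benefit. The forecaster expected the three methyl groups on silicon to add slightly to the barrier. It inferred a single barrier height from these opposing effects. It judged that the transition state should be central and roughly symmetric. It guessed a length for each of the two bonds at silicon there, with Si4-N5 stretched and Si4-O8 partly formed.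

Three questions go to the calculation: how high the step climbs, how long the two bonds at silicon are at the transition state, and how far they have come there. The path has a single stage, and its transition state has a single imaginary frequency of 200i cm-1. For the energies, what follows is free energy (low modes after Grimme, 1 M) at ωB97M-V/def2-TZVP on geometries from B3LYP-D3(BJ)/def2-SVP in the gas phase wherever nothing else is named, with each barrier counted from the reactant at its lowest located minimum. The balance of the step comes out as a reaction energy of -1.2 kcal/mol in free energy (low modes after Grimme, 1 M) between the separate, relaxed molecules of the two sides at ωB97M-V/def2-TZVP//B3LYP-D3(BJ)/def2-SVP in the gas phase. For the climb itself the calculation gives an 18.3 kcal/mol barrier in free energy (low modes after Grimme, 1 M) above the reactant at its lowest located minimum at ωB97M-V/def2-TZVP//B3LYP-D3(BJ)/def2-SVP in the gas phase. The blind forecast of 21.0 kcal/mol for the barrier in free energy (low modes after Grimme, 1 M) above the reactant at its lowest located minimum at ωB97M-V/def2-TZVP//B3LYP-D3(BJ)/def2-SVP in the gas phase was 2.7 kcal/mol too high.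

Now the geometry. The path starts with Si4-N5 measuring 1.83 Å at the reactant end of the path. The optimised saddle structure then has Si4-N5 measuring 2.09 Å at the transition state; the forecast of 2.10 Å for Si4-N5 was 0.01 Å too long, which counts as a hit. On the oxygen side, the computed structure has Si4-O8 measuring 2.06 Å; the forecast of 2.02 Å for Si4-O8 was 0.04 Å too short, which counts as a hit. The path closes with Si4-O8 measuring 1.74 Å at the product end of the path.

How is the motion of the imaginary mode divided between these two bonds? Of the stretching of the two forming and breaking bonds in the imaginary mode, Si4-O8 makes up 69%, and of the stretching of the two forming and breaking bonds in the imaginary mode, Si4-N5 makes up 31%.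

How far have the bonds come? The charges are IAO charges and the bond orders are of Wiberg's kind, in the IAO basis, at B3LYP-D3(BJ)/def2-SVP. For the silicon atom the calculation has 1.19 e on Si4 at the reactant end of the path and 1.20 e on Si4 at the transition state. Nitrogen shows -0.43 e on N5 at the reactant end of the path and -0.35 e on N5 at the transition state. Oxygen shows -0.46 e on O8 at the reactant end of the path and -0.49 e on O8 at the transition state. The two bonds at silicon have a bond order of 0.36 for Si4-O8 and a bond order of 0.43 for Si4-N5. At C6 the same structure has a bond order of 1.47 for N5-C6 and a bond order of 1.42 for C6-O8. Si4-O8 has covered 52% of the way to its product bond order, and Si4-N5 has covered 42% of the way to its product bond order. On average the two forming and breaking bonds stand at 47% of their change in bond order. On the look of the saddle point, the blind forecast that the transition state would be central holds: the transition state is central.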